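Which bonds have to be made and broken in `C[C:8](=O)[O:7]/[C:6](C)=[N:2]/c1ccco1>>C[C:8](=O)[N:2](c1ccco1)[C:6](C)=[O:7]`, and how does the barrier of this step come out?

As drawn, from left to right, this step is a Mumm rearrangement. The bond that has to be made is N2-C8, and the bond that has to be broken is O7-C8. Two further bonds change their order in the same step: C6-O7 rises to a double bond, and C6-N2 drops to a single bond.

Let us read the reactant atom by atom. C6 carries a methyl group, is doubly bonded to N2 and is singly bonded to O7. N2 carries the furan ring as its one other substituent. O7 links C6 to C8 and has no further partner. C8 is the carbon of an acetyl group: it bears a methyl group and a doubly bonded oxygen, and neither of those two bonds changes in this step. The four atoms C8, O7, C6 and N2 form an open chain in the reactant, with C8 at one end and N2 at the other. The furan ring is a five-membered ring of four carbons and one oxygen. It is joined to the nitrogen through the carbon next to its ring oxygen, and it stays intact from left to right.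

In the product, an imide, N2 bears three carbon substituents: the acetyl group through C8, a second acetyl group through C6, and the furan ring. O7 is now the carbonyl oxygen on C6. Neither side carries a formal charge.

Gas phase, electronic energies, barriers from the reactant at its lowest located minimum; the geometries come from B3LYP-D3(BJ)/def2-SVP. 19.3 kcal/mol at B3LYP-D3(BJ)/def2-SVP, 18.4 kcal/mol at B3LYP-D3(BJ)/def2-TZVP: this step's barrier moves by -0.9 kcal/mol between the two. Its class, 110 steps computed alike, has a median of -0.1 kcal/mol for that change, with eight of ten from -0.6 kcal/mol to +0.5 kcal/mol: this step lies under the lower end of that span. The class's median move, -0.1 kcal/mol, is small: what counts on a next step of this class computed alike is the allowance: the barrier at B3LYP-D3(BJ)/def2-SVP with the median added came within 0.6 kcal/mol of the barrier at B3LYP-D3(BJ)/def2-TZVP in eight of ten or more of these steps. For this step the sum did not come within the allowance: 19.2 kcal/mol, 0.8 kcal/mol from its barrier at B3LYP-D3(BJ)/def2-TZVP; with nothing added the two barriers lie 0.9 kcal/mol apart; this step is one of the 110 steps counted.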